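`[CH2:4]=[S+:5][O-:6].C/[CH:7]=[CH:9]\c1cccc(C#N)c1`

The bonds to be made and broken go by the labels C4, S5, O6, C7 and C9 of `[CH2:4]=[S+:5][O-:6].C/[CH:7]=[CH:9]\c1cccc(C#N)c1>>C[C@H:7]1[O:6][S:5][CH2:4][C@H:9]1c1cccc(C#N)c1`. The step drawn here, read from left to right, is a 1,3-dipolar cycloaddition of a sulfine (a thiocarbonyl oxide) to an alkene. The sulfine `[CH2:4]=[S+:5][O-:6]` is a chain of three atoms: the methylene carbon C4, double-bonded to S5, which bears the formal positive charge, and O6, single-bonded to S5, which bears the formal negative charge. The alkene `C/[CH:7]=[CH:9]\c1cccc(C#N)c1` has its double bond between C7 and C9, drawn cis. C7 bears a methyl group and one hydrogen. C9 bears one hydrogen and a benzene ring, with a cyano group meta to C9. Two bonds form: C4-C9 joins the methylene end of the sulfine to the ring-bearing alkene carbon, and O6-C7 joins the oxygen to the methyl-bearing one. C7-C9 drops to a single bond, C4-S5 drops to a single bond, and no bond breaks as drawn. Both formal charges are gone in the product `C[C@H:7]1[O:6][S:5][CH2:4][C@H:9]1c1cccc(C#N)c1`, a saturated ring of five atoms running O6, S5, C4, C9, C7, with C7 and C9 as stereocentres. At the saddle point the reacting atoms form a ring of five atoms, in the exo arrangement with methyl as the reference group. The zero of every barrier is the separated molecules; barriers are told in electronic energy, at B3LYP-D3(BJ)/def2-SVP; a solvent model enters by single points alone, on the geometries optimised in the gas phase. For this step the calculation gives a barrier of 9.1 kcal/mol in the gas phase and of 11.2 kcal/mol in a conductor-like polarizable continuum model of acetonitrile: a change of +2.1 kcal/mol. Across the 492 steps counted in this class, the shift of the barrier has +2.5 kcal/mol as its median and +1.2 kcal/mol to +3.6 kcal/mol as the span of eight in ten; this step is one of the counted; it lies within that span. Where a further step of this class comes in, add 2.5 kcal/mol to its barrier in the gas phase to estimate the one in the conductor-like model of acetonitrile, in most cases within 1.3 kcal/mol, the span's greatest distance from the median; the margin takes up the spread of the shift: how near a continuum model comes to a real solvent is another matter; more than half of the median shift is margin here (1.3 kcal/mol of 2.5 kcal/mol): the direction carries to a further step, the size much less so. Taking this step as the case, 9.1 kcal/mol plus 2.5 kcal/mol is 11.6 kcal/mol, and the calculation in the conductor-like model of acetonitrile has 11.2 kcal/mol; the two lie 0.4 kcal/mol apart, inside the margin; without the 2.5 kcal/mol of the rule the gap is 2.1 kcal/mol.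

How often such an estimate holds was counted on some computed cases of the class; for further cases it may hold less often.

Oxidised sulfur needs a larger basis than def2-SVP. B3LYP-D3(BJ)/def2-SVP puts this step's gas-phase barrier too low: on the same geometries ωB97M-V/def2-TZVP gives 20.3 kcal/mol.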